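Two neutral molecules stand on the left of `C1CC[S:5]CC1.CC[C@H:1](C)[Cl:9]>>CC[C@@H:1](C)[S+:5]1CCCCC1.[Cl-:9]`. S5 is the only heteroatom of a six-membered ring, and each of its two neighbours is a methylene group of that ring. C1 carries Cl9, a methyl group, an ethyl group and one hydrogen, so it is a secondary carbon. On the right, S5 bears a formal positive charge and three carbon substituents, and Cl9 stands alone as chloride. The new bond is S5-C1, and C1-Cl9 breaks in the same step.

As drawn, from left to right, this step is a bimolecular alkylation of a sulfide by an alkyl halide to a sulfonium salt.

The forecaster reasoned that the ethyl and methyl groups on C1 would raise the barrier relative to a primary halide. It judged chloride a reasonable but not excellent leaving group. Positive charge was expected to build on sulfur and negative charge on the departing chlorine. A polar continuum should stabilise that separation and lower the barrier relative to the gas phase. The forecaster expected the sulfonium and chloride pair to lie above the neutral reactants. It reasoned that the new carbon-sulfur bond would be weaker than the carbon-chlorine bond, and that the charge separation would cost energy even with solvation.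

A number for the barrier needs a convention: unless something else is named, an energy here is an electronic energy at ωB97M-V/def2-TZVP on geometries from B3LYP-D3(BJ)/ma-def2-SVP (with p functions on hydrogen) in a conductor-like polarizable continuum model of acetonitrile, and a barrier is counted from the separated molecules; the geometries were optimised in that medium too. The saddle point of this step then has a barrier in electronic energy above the separated molecules at ωB97M-V/def2-TZVP//B3LYP-D3(BJ)/ma-def2-SVP (with p functions on hydrogen) in a conductor-like polarizable continuum model of acetonitrile that comes to 22.1 kcal/mol. The blind forecast of 24.0 kcal/mol for the barrier in electronic energy above the separated molecules at ωB97M-V/def2-TZVP//B3LYP-D3(BJ)/ma-def2-SVP (with p functions on hydrogen) in a conductor-like polarizable continuum model of acetonitrile was 1.9 kcal/mol too high, which counts as a hit.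

The same saddle point can be quoted in other kinds of energy. Zero-point energy comes in next, and the calculation has a barrier in electronic energy with zero-point energy above the separated molecules at ωB97M-V/def2-TZVP//B3LYP-D3(BJ)/ma-def2-SVP (with p functions on hydrogen) in a conductor-like polarizable continuum model of acetonitrile that comes to 21.6 kcal/mol. The thermal terms of enthalpy lead to a barrier in enthalpy above the separated molecules at ωB97M-V/def2-TZVP//B3LYP-D3(BJ)/ma-def2-SVP (with p functions on hydrogen) in a conductor-like polarizable continuum model of acetonitrile that comes to 22.3 kcal/mol. The step to free energy brings a barrier in free energy (harmonic, 1 atm) above the separated molecules at ωB97M-V/def2-TZVP//B3LYP-D3(BJ)/ma-def2-SVP (with p functions on hydrogen) in a conductor-like polarizable continuum model of acetonitrile that comes to 31.9 kcal/mol. A molar standard state gives a barrier in free energy (harmonic, 1 M) above the separated molecules at ωB97M-V/def2-TZVP//B3LYP-D3(BJ)/ma-def2-SVP (with p functions on hydrogen) in a conductor-like polarizable continuum model of acetonitrile that comes to 30.0 kcal/mol.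

The low modes allow a further choice. The treatment after Grimme gives each vibration an entropy between that of a harmonic oscillator and that of a free rotor, closer to the rotor the softer the vibration, while zero-point energy and enthalpy stay harmonic. This treatment yields a barrier in free energy (low modes after Grimme, 1 atm) above the separated molecules at ωB97M-V/def2-TZVP//B3LYP-D3(BJ)/ma-def2-SVP (with p functions on hydrogen) in a conductor-like polarizable continuum model of acetonitrile that comes to 33.5 kcal/mol. With the molar standard state, the result is a barrier in free energy (low modes after Grimme, 1 M) above the separated molecules at ωB97M-V/def2-TZVP//B3LYP-D3(BJ)/ma-def2-SVP (with p functions on hydrogen) in a conductor-like polarizable continuum model of acetonitrile that comes to 31.6 kcal/mol.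

The geometries can also stay fixed while the electronic method is exchanged. On the geometries optimised at B3LYP-D3(BJ)/ma-def2-SVP (with p functions on hydrogen), the saddle point's and those of the minima on both sides, the barrier in electronic energy above the separated molecules in a conductor-like polarizable continuum model of acetonitrile comes to 12.5 kcal/mol at B3LYP-D3(BJ)/ma-def2-SVP (with p functions on hydrogen), 15.7 kcal/mol at B3LYP-D3(BJ)/def2-TZVP, 23.2 kcal/mol at M06-2X/def2-TZVP, 22.0 kcal/mol at ωB97X-D/def2-TZVP and 22.1 kcal/mol at ωB97M-V/def2-TZVP.

Where does the step lead? The calculation closes the balance with a 0.1 kcal/mol reaction energy in electronic energy between the separate, relaxed molecules of the two sides at ωB97M-V/def2-TZVP//B3LYP-D3(BJ)/ma-def2-SVP (with p functions on hydrogen) in a conductor-like polarizable continuum model of acetonitrile. The blind forecast of 4.0 kcal/mol for the reaction energy in electronic energy between the separate, relaxed molecules of the two sides at ωB97M-V/def2-TZVP//B3LYP-D3(BJ)/ma-def2-SVP (with p functions on hydrogen) in a conductor-like polarizable continuum model of acetonitrile was 3.9 kcal/mol too high. The path itself has a -3.2 kcal/mol reaction energy in electronic energy between the minima at the two ends of the path at ωB97M-V/def2-TZVP//B3LYP-D3(BJ)/ma-def2-SVP (with p functions on hydrogen) in a conductor-like polarizable continuum model of acetonitrile. Its counterpart is a -7.2 kcal/mol reaction energy in electronic energy between the minima at the two ends of the path at B3LYP-D3(BJ)/ma-def2-SVP (with p functions on hydrogen) in a conductor-like polarizable continuum model of acetonitrile.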